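Let us start with what the drawing of `CC1=N[CH2:7][CH2:8][O:3]1` shows. It is a five-membered ring. C7 is a methylene carbon bonded to the ring nitrogen and to C8. C8 is the neighbouring methylene carbon; it carries H8 and is bonded to the ring oxygen O3. Between oxygen and nitrogen lies the carbon that bears the methyl group and is double-bonded to nitrogen.

Now the product, `C/C(=N/[CH3:7])[O+:3]=[CH-:8]`. The ring is open. C7-C8 breaks, C8-H8 breaks, and C7-H8 forms, so C7 ends as a methyl group on nitrogen. C8 stays on O3, drawn with a negative formal charge next to a positive oxygen, and C8-O3 rises to a double bond. The whole change is `CC1=N[CH2:7][CH2:8][O:3]1>>C/C(=N/[CH3:7])[O+:3]=[CH-:8]`.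

At the saddle point, three of the four named atoms, C7, C8 and H8, form a ring, and the changing bond C8-O3 lies outside it.

We have one set of structures: the saddle point and the minima on both sides, all optimised at B3LYP-D3(BJ)/def2-SVP. Every other level is a single point on those structures. What do we want to know? How high is the barrier at the level of the geometries? What does the dispersion term do to it? And what does a change of level do to the number?

Before any energy goes on the board, our convention: energies are given in electronic energy at B3LYP-D3(BJ)/def2-SVP in the gas phase, unless something else is named, and a barrier is counted from the minimum at the reactant end of the path.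

For the step itself the calculation finds a barrier of 85.2 kcal/mol in electronic energy above the minimum at the reactant end of the path at B3LYP-D3(BJ)/def2-SVP in the gas phase. The ring-opened product lies at a reaction energy in electronic energy between the minima at the two ends of the path at B3LYP-D3(BJ)/def2-SVP in the gas phase that comes to 79.0 kcal/mol.

Next we leave the dispersion term out, which gives a barrier of 85.7 kcal/mol in electronic energy above the minimum at the reactant end of the path at B3LYP/def2-SVP//B3LYP-D3(BJ)/def2-SVP in the gas phase. On that term, at B3LYP-D3(BJ)/def2-SVP, in electronic energy, the D3(BJ) dispersion term moves the barrier, counted from the minimum at the reactant end of the path, by 0.5 kcal/mol, which counts as about the same.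

Then we turn to the third level, where we get a barrier of 89.0 kcal/mol in electronic energy above the minimum at the reactant end of the path at M06-2X/def2-TZVP//B3LYP-D3(BJ)/def2-SVP in the gas phase. For the product end we have a reaction energy in electronic energy between the minima at the two ends of the path at M06-2X/def2-TZVP//B3LYP-D3(BJ)/def2-SVP in the gas phase that comes to 79.5 kcal/mol. As for the shift, in electronic energy in the gas phase, the change from B3LYP-D3(BJ)/def2-SVP to M06-2X/def2-TZVP//B3LYP-D3(BJ)/def2-SVP raises the barrier, counted from the minimum at the reactant end of the path, by 3.8 kcal/mol.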